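Start at the reacting atoms of `C[C:6](=[O:8])[SiH2:9]c1cccnc1`. C6 carries a methyl group, a double bond to O8 and a single bond to Si9, with no hydrogen on it. O8 is terminal, bonded to C6 alone. Si9 has four neighbours: C6, two hydrogens and a carbon of a pyridine ring. That ring is six-membered with one nitrogen, and one ring carbon lies between the nitrogen and the carbon that bears silicon. The structure on the other side of the arrow is `C[C:6][O:8][SiH2:9]c1cccnc1`. The step drawn here, read from left to right, is a 1,2-shift of silicon from carbon to oxygen in an acylsilane.

Three bonds change, all of them among C6, O8 and Si9. Si9-C6 breaks. Si9-O8 forms. C6-O8 drops to a single bond. Silicon is the one atom of the three that changes its partner, and it leaves C6 for the atom that was bonded to C6 in the reactant. The two hydrogens and the pyridine ring stay on Si9 on both sides of the arrow, and none of the ring atoms has a bond that changes. The methyl group stays on C6 as well. Neither side is drawn with a formal charge.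

New in the product is the Si9-O8 bond. O8 now links C6 and Si9, Si9 again has four neighbours, and C6 bears just two, the methyl group and O8, with no hydrogen.

On geometries from B3LYP-D3(BJ)/def2-SVP throughout: electronic energies in the gas phase, with barriers from the reactant at its lowest located minimum. Between B3LYP/def2-SVP and B3LYP-D3(BJ)/def2-SVP this step's barrier moves by +0.6 kcal/mol: from 34.6 kcal/mol to 35.2 kcal/mol. Among the 43 steps of its class computed alike the median move is +1.4 kcal/mol; between +0.5 kcal/mol and +2.1 kcal/mol lie eight of ten: this step lies inside that span. For a next step of this class computed alike: add the class's median to the barrier at B3LYP/def2-SVP and allow for 0.9 kcal/mol: in eight of ten or more of these steps the sum lay that near the barrier at B3LYP-D3(BJ)/def2-SVP. For this step the sum is 36.0 kcal/mol and the barrier at B3LYP-D3(BJ)/def2-SVP 35.2 kcal/mol: 0.8 kcal/mol apart, within the allowance; taken as it is, the barrier at B3LYP/def2-SVP misses that at B3LYP-D3(BJ)/def2-SVP by 0.6 kcal/mol; this step is one of the 43 steps counted. On the same geometries the more reliable ωB97M-V/def2-TZVP gives this step a barrier of 27.5 kcal/mol.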